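`C/[C:7](C1OCCO1)=[S+:2]\[O-:6].C[CH:3]=[CH2:1]>>C[C@@:7]1(C2OCCO2)[S:2][O:6][C@@H:3](C)[CH2:1]1`

`C/[C:7](C1OCCO1)=[S+:2]\[O-:6].FC(F)(F)[CH:3]=[CH2:1]>>C[C@:7]1(C2OCCO2)[S:2][O:6][C@H:3](C(F)(F)F)[CH2:1]1`

One class holds both reactions shown: taken from left to right as drawn, either one is a 1,3-dipolar cycloaddition of a sulfine (a thiocarbonyl oxide) to an alkene.

Same in the methyl member and the trifluoromethyl member: the sulfine on the left-hand side. In it C7 is double-bonded to S2, S2 carries a positive formal charge, and O6, bonded to S2, carries a negative one. C7 also holds a methyl group and a dioxolane ring, in both members. The other left-hand partner is an alkene, with C1 as its methylene end and C3 as the carbon bearing a substituent.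

The right-hand side of each reaction is one molecule with a new five-membered ring. Its ring atoms, in order, are C7, S2, O6, C3 and C1, and the formal charges are gone. Two bonds form in both members: C7-C1 and O6-C3. C7-S2 drops to a single bond, and C1-C3 drops to a single bond.

The one change between the members is the group on C3: a methyl group in the methyl member, a trifluoromethyl group in the trifluoromethyl member. On the left-hand side that group sits on C3 as an alkene carbon. On the right-hand side it sits on C3 as a ring carbon bonded to O6 and C1. On both sides, then, it stands directly on an atom whose bonds change. The three fluorines sit on the group's own carbon, which is bonded to C3.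

At neither level is a structure relaxed again: reactants and products stand as optimised at B3LYP-D3(BJ)/def2-SVP; both reaction energies are defined alike: the difference between the separate, relaxed molecules of the two sides, with the left-hand side subtracted; the four reaction energies are electronic energies, computed for the gas phase; reaction energies are ranked with their signs, the more negative being the lower, and not ranked at 1.0 kcal/mol or less apart.

At M06-2X/def2-TZVP the reaction energy of the methyl member is -39.5 kcal/mol and that of the trifluoromethyl member -38.2 kcal/mol; the difference comes to 1.3 kcal/mol, and the lower value belongs to the methyl member.

The methyl member has a reaction energy of -39.1 kcal/mol at ωB97M-V/def2-TZVP, the trifluoromethyl member one of -37.7 kcal/mol: a difference of 1.4 kcal/mol, and the methyl member lies lower.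

Subtracting the methyl member's reaction energy from the trifluoromethyl member's gives the energy of a formal exchange: the trifluoromethyl member's reaction forwards, the methyl member's backwards.

The shifts from M06-2X/def2-TZVP to ωB97M-V/def2-TZVP are +0.4 kcal/mol (the methyl member) and +0.5 kcal/mol (the trifluoromethyl member); the difference was +1.3 kcal/mol and becomes +1.4 kcal/mol: a change of 0.1 kcal/mol.

Within the class (480 counted pairs from 376 reactions), a pair's difference changes by a median of 0.3 kcal/mol, against 0.6 kcal/mol for a reaction energy alone, both as sizes; in eight pairs out of ten the change is 0.7 kcal/mol or less; a lower member can be named at M06-2X/def2-TZVP in 354 pairs: at ωB97M-V/def2-TZVP the same member is lower in 334, the other in none, and the call is too close in 20; this pair was itself counted.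

If a further pair from the class is to be judged, take the difference as it stands at M06-2X/def2-TZVP and use that value at ωB97M-V/def2-TZVP: eight pairs out of ten stay within 0.7 kcal/mol; in 334 of the 354 ranked pairs the lower member stays the same; one reaction energy alone shifts by 0.6 kcal/mol in the median, at least double the 0.3 kcal/mol of a difference; what is measured is the change of level, not the error of either level.

Held against that rule, this pair's difference changes by 0.1 kcal/mol, within the rule's 0.7 kcal/mol; the ranking is the same both times: the methyl member lies lower at M06-2X/def2-TZVP and at ωB97M-V/def2-TZVP.

How often such an estimate holds was counted on some computed cases of the class; for further cases it may hold less often.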